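The reacting atoms of `[H]/N=C1\C[C:4](=O)[O:8][CH:5]1C>>[H]/N=C(\C[CH:4]=O)[C:5](C)=[O:8]` sit in a ring, with an ester group and an imine carbon as their neighbours. In this step, as in every member of its class, a carbon-hydrogen bond forms, a carbon-hydrogen bond breaks, a carbon-oxygen bond breaks and a carbon-oxygen single bond becomes a double bond; the members are steps that start from one molecule, all from two public data sets and recomputed here. In the steps of one class the same bonds change and the same ones share an atom; the members have at most 9 non-hydrogen atoms.

The reactant `[H]/N=C1\C[C:4](=O)[O:8][CH:5]1C` is a five-membered ring ester with an imine carbon in the ring, and that carbon bears a nitrogen with one hydrogen. C4 is the ester carbon: it holds the carbonyl oxygen, the ring oxygen O8 and a ring methylene group. C5 stands on the other side of O8: it holds O8, H5, a methyl group and the imine carbon. The methylene group lies between C4 and the imine carbon. H5 passes from C5 to C4: C5-H5 breaks and C4-H5 forms. C4-O8 breaks and the ring opens, and C5-O8 rises to a double bond. At the saddle point the reacting atoms C4, H5, C5 and O8 form a ring of four atoms. The product `[H]/N=C(\C[CH:4]=O)[C:5](C)=[O:8]` is an open chain: C4 is an aldehyde carbon bearing the former H5, and C5 is a ketone carbon bearing O8.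

The geometries come from B3LYP-D3(BJ)/def2-SVP; the barriers, electronic energies in the gas phase, count from the minimum at the reactant end of the path. -2.2 kcal/mol: by so much this step's barrier moves from M06-2X/def2-TZVP, 84.6 kcal/mol, to ωB97M-V/def2-TZVP, 82.4 kcal/mol. Over 64 steps of the class, computed alike, that change has a median of -2.3 kcal/mol; its middle eight tenths run from -2.9 kcal/mol to -1.5 kcal/mol: this step lies inside that span. What carries over to a next step computed alike is the barrier at M06-2X/def2-TZVP plus the class's median, with an allowance of 0.8 kcal/mol, as an estimate of the barrier at ωB97M-V/def2-TZVP: it held in eight of ten or more of these steps. With nothing added this step's barriers at M06-2X/def2-TZVP and at ωB97M-V/def2-TZVP lie 2.2 kcal/mol apart; with the median added the sum reads 82.3 kcal/mol and misses by 0.1 kcal/mol: within the allowance. This step is itself among the 64 steps counted.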